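A: Look at the drawing of `CC(C)O[C:2]([O:5][CH2:3][CH:4]=[CH2:1])=[CH2:6]`. C2 carries the isopropoxy group and O5, and it is double-bonded to the methylene end C6. O5 is joined to the methylene C3, C3 to C4, and C4 is double-bonded to the terminal methylene C1.

B: So C6, C3 and C1 are all methylenes, and C4 carries one hydrogen. Is there any other group on that chain of six atoms?

A: The isopropoxy group is the only substituent, and it stands on C2.

B: Which bonds have to change?

A: C6-C1 forms and O5-C3 breaks. C2-O5 rises to a double bond and C3-C4 rises to a double bond. C6-C2 drops to a single bond and C4-C1 drops to a single bond. The whole change is `CC(C)O[C:2]([O:5][CH2:3][CH:4]=[CH2:1])=[CH2:6]>>CC(C)O[C:2](=[O:5])[CH2:6][CH2:1][CH:4]=[CH2:3]`, and the ester `C=CCCC(=O)OC(C)C` comes out.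

B: Then where is the fork? Those bonds leave no room for a second product.

A: The two paths share every one of those bonds and differ by name alone, boat and chair. On each path the reacting atoms form a ring of six atoms at the transition state, and the shape of that ring is what tells the paths apart.

B: What would one expect from the structures alone?

A: The forecaster reasoned that the boat would hold the two fragments eclipsed across the ring. It reasoned, mistakenly, that hydrogens on C3 and C6 would come into close contact there; the boat's flagpole positions are in fact C2 and C4. In the forecaster's view, the isopropoxy group on C2 should act on both shapes roughly alike. The forecaster thought that O5 in the ring would trim the eclipsing penalty somewhat. The forecaster expected that the chair path would have the lower barrier. It guessed a size for the gap as well.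

B: Energies are given in electronic energy at ωB97M-V/def2-TZVP//B3LYP-D3(BJ)/def2-SVP in the gas phase, unless something else is named, and a barrier is counted from the reactant at its lowest located minimum. The order of the two barriers: the blind forecast that the chair path would have the lower barrier holds: the barrier in electronic energy above the reactant at its lowest located minimum at ωB97M-V/def2-TZVP//B3LYP-D3(BJ)/def2-SVP in the gas phase on the chair path, 23.9 kcal/mol, is lower than that on the boat path, 26.8 kcal/mol. The blind forecast of 5.0 kcal/mol for the gap by which the chair path would lie below the other, both barriers taken in electronic energy above the reactant at its lowest located minimum at ωB97M-V/def2-TZVP//B3LYP-D3(BJ)/def2-SVP in the gas phase, came out 2.1 kcal/mol too large.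

A: In the calculation, the chair path is favoured over the boat path, of the paths computed. Put as a single figure, the barrier in electronic energy above the reactant at its lowest located minimum at ωB97M-V/def2-TZVP//B3LYP-D3(BJ)/def2-SVP in the gas phase of the boat path lies 2.9 kcal/mol above that of the chair path.

B: And the product side of the two paths?

A: For that end of the reaction, the reaction energy in electronic energy between the separate, relaxed molecules of the two sides at ωB97M-V/def2-TZVP//B3LYP-D3(BJ)/def2-SVP in the gas phase on the chair path, -37.1 kcal/mol, and that on the boat path, -37.1 kcal/mol, are about the same.

B: Now the transition states. The charges are IAO charges and the bond orders are of Wiberg's kind, in the IAO basis, at B3LYP-D3(BJ)/def2-SVP. How far have the bonds come at these two structures?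

A: The transition state is early in both paths. Bond by bond, O5-C3 is further along than C6-C1 at the boat transition state, and at the chair transition state, O5-C3 is further along than C6-C1.

B: What about the synchronicity of the two?

A: Here the paths part: the synchronicity at the boat transition state, 0.66, is smaller than that at the chair transition state, 0.74.

B: Do the charges or the progress of the bonds set them apart as well?

A: On those quantities, the two paths are about the same in the mean share of their change in bond order that the two forming and breaking bonds have made, the charge on C6, the charge on O5, the charge on C3 and the charge on C1, all at the transition state.

B: One more question. The geometries came from a second level of theory. What do the two barriers look like there?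

A: There, the barrier in electronic energy above the reactant at its lowest located minimum at B3LYP-D3(BJ)/def2-SVP in the gas phase on the chair path, 18.9 kcal/mol, is lower than that on the boat path, 21.3 kcal/mol.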